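Which bonds change between the labelled atoms in the step `Fc1cc(F)cc([S@:3]([CH2:4][CH:1]=[CH2:5])=[O:8])c1>>Fc1cc(F)cc([S:3][O:8][CH2:5][CH:1]=[CH2:4])c1`, and how high is its barrier?

In the reactant `[CH2:5]=[CH:1][CH2:4][S@:3](=[O:8])c1cc(F)cc(F)c1`, S3 carries three groups as drawn: O8 on a double bond, a phenyl ring with two fluorines, each meta to S3, and the methylene carbon C4. S3 is drawn with a defined configuration. C4 is bonded to C1, which bears one hydrogen and is double-bonded to the terminal methylene carbon C5. As drawn, from left to right, this step is a [2,3]-sigmatropic rearrangement of an allylic sulfoxide or selenoxide (the Mislow-Evans type).

The product `[CH2:4]=[CH:1][CH2:5][O:8][S:3]c1cc(F)cc(F)c1` is an allyl sulfenate ester, in which O8 stands between S3 and C5. C5-O8 forms, joining the oxygen to the alkene terminus of the reactant, and C4-S3 breaks. C1-C4 rises to a double bond, and C5-C1 drops to a single bond. The sulfur-oxygen bond is drawn double in the reactant and single in the product. S3 in the product has two substituents, the fluorinated ring and O8, and is drawn with no configuration.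

A solvent model enters by single points alone, on the geometries optimised in the gas phase; each barrier stands above the reactant at its lowest located minimum; the level is B3LYP-D3(BJ)/def2-SVP throughout, and the kind of energy is electronic. The barrier of this step is 12.0 kcal/mol in the gas phase, 14.5 kcal/mol in a conductor-like polarizable continuum model of acetonitrile: the change of medium shifts the barrier by +2.5 kcal/mol. Across the 157 steps counted in this class, the same change of medium shifts the barrier by +2.8 kcal/mol in the median, and by +1.9 kcal/mol to +3.4 kcal/mol in eight of ten; this step, itself counted, lies within that span. When a further step of the class is taken up, to get the barrier in the conductor-like model of acetonitrile, add 2.8 kcal/mol to the one in the gas phase; the margin on that is 0.9 kcal/mol (so far does the span reach from its median); the margin is as wide as the shift scatters in the class and says nothing of a model's accuracy. Worked through for this step, 12.0 kcal/mol plus 2.8 kcal/mol equals 14.8 kcal/mol; the calculation in the conductor-like model of acetonitrile gives 14.5 kcal/mol; the gap, 0.3 kcal/mol, lies inside the margin; with nothing added the gap would be 2.5 kcal/mol. This step's gas-phase barrier is better taken from ωB97M-V/def2-TZVP, which on the same geometries gives 24.3 kcal/mol.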